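Two reactions to keep next to each other in these notes: the first reaction `O=[C:13]1[C@H]2[N:1]([CH2:4]1)[CH2:12]2>>O=[CH:13][C@H]1[N+:1]([CH2-:4])=[CH:12]1` and the second reaction `C/C=[C:6](/C)[N:2]=[C:11]=[O:5]>>C/C=[C:6](/C)[O:5][C:11]#[N:2]`.

Start with the first reaction and read the reactant `O=[C:13]1[C@H]2[N:1]([CH2:4]1)[CH2:12]2` atom by atom. It is a bicyclic amino ketone. C13 is the carbonyl carbon. It sits in a four-membered ring made of C13, the unlabelled stereocentre carbon, N1 and the methylene C4. The same stereocentre carbon and N1 also belong to a three-membered ring, whose third member is C12, a methylene that carries H12 and one other hydrogen. The two rings share the bond between the stereocentre and N1. N1 is a bridgehead nitrogen with three carbon neighbours and no hydrogen of its own. Hydrogens off the drawing: two on C4, one on the stereocentre, two on C12, which gives five bonds to hydrogen, all of them to carbon.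

One bond forms and two break. C13-C4 breaks, which opens the four-membered ring between the carbonyl carbon and its methylene neighbour. C12-H12 breaks and C13-H12 forms: the hydrogen leaves the methylene of the three-membered ring and lands on the carbonyl carbon. Bookkeeping for C13: at the start its neighbours are the oxygen, the stereocentre carbon and C4; at the end they are the oxygen, the stereocentre carbon and H12. Bookkeeping for C12: two hydrogens, N1 and the stereocentre at the start; one hydrogen, N1 and the stereocentre at the end.

The product `O=[CH:13][C@H]1[N+:1]([CH2-:4])=[CH:12]1` keeps the three-membered ring and the stereocentre. What is new: C13 is now an aldehyde carbon hanging off the stereocentre, and H12 is its aldehyde hydrogen. C12 is drawn with a double bond to N1. N1 carries a formal positive charge, and C4, still attached to N1, is a methylene end with a formal negative charge. Plus and minus sit on neighbouring atoms, and overall the molecule is neutral. How high is the climb from the bicyclic ketone to the ring-opened aldehyde?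

All barriers here stand at ωB97M-V/def2-TZVP on geometries from B3LYP-D3(BJ)/def2-SVP in the gas phase; each barrier is counted from the minimum at the reactant end of the path. Temperature 298.15 K; zero-point and thermal terms from a frequency calculation at B3LYP-D3(BJ)/def2-SVP. The barrier of the first reaction, kind by kind, in kcal/mol: 87.5 (electronic energy), 83.3 (with zero-point energy), 83.5 (enthalpy), 83.3 (free energy, harmonic, 1 atm), 83.2 (free energy, low modes after Grimme, 1 M).

Now the second reaction. The reactant `C/C=[C:6](/C)[N:2]=[C:11]=[O:5]` is an open chain, an alkenyl isocyanate. C6 is one carbon of a carbon-carbon double bond; it bears a methyl group and the isocyanate nitrogen N2. The other alkene carbon bears a methyl group and one hydrogen. From N2 the cumulated chain runs on: N2 is double-bonded to C11, and C11 is double-bonded to the terminal O5. Hydrogens off the drawing: three on each methyl group and one on the alkene carbon, seven bonds to hydrogen, again all to carbon.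

One bond forms and one breaks. C6-N2 breaks and C6-O5 forms: the three-atom group lets go of C6 at its nitrogen end and takes hold at its oxygen end. Inside the group C11-O5 drops to a single bond, and N2-C11 is drawn double in the reactant and triple in the product. The atoms C6, N2, C11 and O5 form a ring of four at the saddle point. C6 keeps its alkene partner and its methyl group and trades N2 for O5. C11 has N2 and O5 for neighbours on both sides of the arrow.

The product `C/C=[C:6](/C)[O:5][C:11]#[N:2]` is the alkenyl cyanate: C6 now holds O5, O5 holds C11, and C11 is triple-bonded to N2. The alkene, both methyl groups and all seven hydrogens stand where they stood. No atom carries a formal charge on either side. And the climb for turning the isocyanate group end over end on C6?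

The second reaction's barrier in kcal/mol: electronic energy 86.6; with zero-point energy 83.3; enthalpy 83.5; free energy (harmonic, 1 atm) 84.4; free energy (low modes after Grimme, 1 M) 83.7. From 1 atm to 1 M neither free-energy barrier moves: in each reaction one species becomes one saddle point. The low modes' treatment after Grimme moves the first reaction's barrier by about 0.0 and the second's by about -0.7 kcal/mol in the last step, apart from the standard state.

Side by side, off the drawings. Alike: both reactants are neutral molecules of carbon, hydrogen, one nitrogen and one oxygen, both hold a carbon-oxygen double bond at the start, and in both the nitrogen is attached to a carbon whose bonding changes. Unlike: the first reactant is bicyclic and saturated apart from its carbonyl group, the second is an open chain with an alkene and a cumulated group. The second reaction opens no ring of the drawn molecule and stays free of formal charges; the first opens a ring and finishes with formal charges on two neighbouring atoms. The first keeps its oxygen double-bonded to the same carbon throughout; the second turns its oxygen into the link between two carbons. The first moves a single atom, the second moves the point of attachment of a whole three-atom group.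

On what moves, in the first reaction a hydrogen is among the atoms whose bonds form or break, in the second reaction none is; both start from one molecule and end as one. With the ring opening on one side and the end-over-end swap on the other, the two barriers lie within 1.0 kcal/mol of each other at both ends of the series, in electronic energy and in free energy (low modes after Grimme, 1 M). Taking the ketone and then the isocyanate, with zero-point energy the first reaction's barrier changes by -4.2 and the second reaction's by -3.3 kcal/mol: the lower step, by 0.9 kcal/mol, is the first reaction's. Next to the hydrogen counts read off the two drawings, the first reaction has five modes above 2,500 cm-1 in the reactant and four at the saddle point; the second has seven and seven; in both the first count equals the number of bonds to hydrogen atoms; C12-H12, the one bond to hydrogen that breaks in the first reaction, stands beside one such mode that is missing at its saddle point; the second reaction has no bond to hydrogen that breaks and keeps every such mode. For the hydrogen shift and for the group swap in turn, the modes above 2,500 cm-1 move the first reaction's barrier by -4.2 and the second's by +0.1 kcal/mol: the first reaction's part is the lower by 4.3 kcal/mol; all other modes together move the first's by 0.0 and the second's by -3.4 kcal/mol. Put the hydrogen-shifting ketone beside the isocyanate: in this pair, as in 79 of 100 of its kind, the lower zero-point step is that of the reaction with a hydrogen among the atoms whose bonds form or break. The modes above 2,500 cm-1 are the stretches of the bonds to hydrogen; in the first reaction the hydrogen whose bond breaks has no such stretch at the saddle point, and that stretch's zero-point energy comes off the barrier. For the bicyclic ketone, whose hydrogen goes from one carbon to another: -4.2 kcal/mol is the first reaction's zero-point step; the 830 reactions from one molecule, where a hydrogen goes from carbon to carbon, have a median of -3.7, with the first tenth at -5.2 and the last at -2.7 kcal/mol: it lies between the two tenths. Then the isocyanate-to-cyanate swap through its ring of four: among the 2,894 reactions from one molecule with no hydrogen among the atoms whose bonds form or break, whose changing bonds close a ring of four, the zero-point step has a median of -1.9 and its first and last tenth at -3.3 and -0.8 kcal/mol: the second reaction's, -3.3 kcal/mol, lies just at the first of these two tenths.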